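`COC(=O)C[C:7]1=[CH:9][N:5](C)[C:3](=[O:2])[C:6]1=O`

Take only what the drawing gives. On N5 sits a methyl group, on C3 the carbonyl oxygen O2, on C6 a further carbonyl oxygen, and on C7 a methylene side chain carrying the ester group. C9 bears one hydrogen and a double bond to C7. The reactant holds a five-membered ring. The whole step as drawn is `COC(=O)C[C:7]1=[CH:9][N:5](C)[C:3](=[O:2])[C:6]1=O>>COC(=O)C[C:7](/[CH:9]=[N:5]/C)=[C:6]=O.[C-:3]#[O+:2]`. The step drawn here, read from left to right, is a loss of carbon monoxide from a pyrrole-2,3-dione to an imidoylketene. As drawn, N5-C3 and C3-C6 break, and both of these bonds sit on C3. In the same step N5-C9 rises to a double bond, C7-C9 drops to a single bond, C6-C7 rises to a double bond and C3-O2 rises to a triple bond. The open chain is `C/N=C/C(=C=O)CC(=O)OC`, and C3 and O2 make up `[C-]#[O+]`.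

Are the two bonds at C3 alike? The forecaster reasoned that they would differ. It argued that C3-C6 would be a weak link between two adjacent carbonyl carbons. It thought that N5-C3 would be an amide bond strengthened by the nitrogen lone pair. C3-C6 should therefore stretch first, and N5 should let go only as C3 and O2 turn into carbon monoxide. The forecaster pictured two stages on the path, carbon-carbon cleavage on the way up to the saddle and carbon-nitrogen release on the way down. The forecaster argued that breaking a strong bond, opening a stable ring and forming a ketene should cost energy overall, so the transition state should lie late. It expected the weak bond to offset part of that cost, and it guessed a barrier from that balance.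

Now to the calculation. Energies are given in electronic energy at B3LYP-D3(BJ)/def2-SVP in the gas phase and a barrier is counted from the minimum at the reactant end of the path, unless something else is named. By bond order is meant the Wiberg bond order in the IAO basis.

How long are the two bonds at C3 at the opening of the stretch? Once 2% of the stretch of the path in which the bonds change lies behind, the electronic energy at B3LYP-D3(BJ)/def2-SVP in the gas phase has come to 10.1 kcal/mol above the minimum at the reactant end of the path; N5-C3 measures 1.43 Å (bond order 1.07), C3-C6 measures 1.69 Å (0.80).

Where does the transition state lie? 54% of the stretch of the path in which the bonds change lies before the transition state. The blind forecast that the transition state would be late holds: early or late is judged here by the bond orders: on average the two breaking bonds have come 73% of their way at the transition state (early under 40%, late over 60%), which makes it late; the place on the way, in per cent of the stretch, is a second measure.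

How high is that saddle? The calculation gives a 45.3 kcal/mol barrier at ωB97M-V/def2-TZVP//B3LYP-D3(BJ)/def2-SVP in the gas phase, in electronic energy, above the minimum at the reactant end of the path. The path itself carries a 47.2 kcal/mol barrier at B3LYP-D3(BJ)/def2-SVP in the gas phase, in electronic energy, above the minimum at the reactant end of the path. The blind forecast of 36.0 kcal/mol for the barrier in electronic energy above the minimum at the reactant end of the path at B3LYP-D3(BJ)/def2-SVP in the gas phase lies 11.2 kcal/mol under the calculated value.

Do N5-C3 and C3-C6 change one after the other? N5-C3 is half changed at 33% of the stretch of the path in which the bonds change; C3-C6 is half changed at 41% of that stretch. The blind forecast that C3-C6 would change before N5-C3 along the path is one that these numbers lean against: they put N5-C3 ahead, though not by enough on every measure for a firm call. On the shape of the path: the forecast that the path would run in two stages does not hold: along the path the bonds change in one stage.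

What is left between C3 and its neighbours N5 and C6 at the close of the stretch? Once 99% of the stretch of the path in which the bonds change lies behind, the electronic energy at B3LYP-D3(BJ)/def2-SVP in the gas phase has come to 42.8 kcal/mol above the minimum at the reactant end of the path; N5-C3 measures 2.63 Å (bond order 0.08), C3-C6 measures 2.88 Å (0.02).

From the point at 99% of that stretch the energy has 4.1 kcal/mol yet to fall to the minimum at the product end of the path. The step has a 38.7 kcal/mol reaction energy at B3LYP-D3(BJ)/def2-SVP in the gas phase, in electronic energy, between the minima at the two ends of the path. B3LYP-D3(BJ)/def2-SVP puts this step's reaction energy too high: on the same geometries ωB97M-V/def2-TZVP gives +29.9 kcal/mol.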